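Which bonds have to be made and broken in this step, `CN1[CH2:6][CH:8]=[C:4](C(F)(F)F)[CH2:5]1>>Cn1[cH:6][cH:8][c:4](C(F)(F)F)[cH:5]1.[H][H]`?

The step drawn here, read from left to right, is a loss of dihydrogen from a five-membered ring (a 1,4-elimination across the ring).

The bond to be made is H6-H5, and the bonds to be broken are H6-C6 and C5-H5. H6 and H5 start on two different carbons and end up bonded to each other in `[H][H]`, a molecule of dihydrogen.

Now look at where those two carbons stand in the reactant, `CN1[CH2:6][CH:8]=[C:4](C(F)(F)F)[CH2:5]1`. It is a five-membered ring of one nitrogen and four carbons, and going round it you meet the nitrogen, C6, C8, C4 and C5. The nitrogen carries a methyl group and is bonded to both C6 and C5. C6 and C5 are the two ring methylene carbons. Each bears two hydrogens: on C6 these are H6 and an unnamed hydrogen, and on C5 they are H5 and an unnamed hydrogen. The unnamed hydrogens stay where they are.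

The other two ring carbons, C8 and C4, are joined by the only double bond of the reactant. C8 bears one hydrogen. C4 bears the trifluoromethyl group and no hydrogen. The two reacting carbons therefore have different neighbours: C5 is bonded to C4, which carries the trifluoromethyl group, whereas C6 is bonded to C8, which carries hydrogen. The nitrogen keeps its methyl group and its two ring bonds, and no bond to it appears among the changes.

The product, `Cn1[cH:6][cH:8][c:4](C(F)(F)F)[cH:5]1`, is a pyrrole: C6-C8 rises to a double bond, C4-C5 rises to a double bond, C8-C4 drops to a single bond, and C6 and C5 each bear one hydrogen.

B3LYP-D3(BJ)/def2-SVP, gas phase, for energies, geometries and harmonic frequencies alike; in this class one molecule passes through the saddle point, and both barriers count from the reactant at its lowest located minimum. Added here is the change in zero-point energy, the energy that a molecule's vibrations keep even at absolute zero. 45.8 kcal/mol in electronic energy, 41.3 kcal/mol with zero-point energy: a correction of -4.5 kcal/mol. Over 159 counted reactions of the class: a median of -4.6 kcal/mol, -5.1 kcal/mol to -4.5 kcal/mol for four in five. For a further reaction of the class: its electronic barrier less 4.6 kcal/mol, margin 0.5 kcal/mol: enough in at least four of five counted reactions. For this reaction the median correction gives 41.2 kcal/mol, the computed barrier 41.3 kcal/mol: a gap of 0.1 kcal/mol, inside the margin.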